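Which bonds are made and broken in `CO[C:9](=[O:5])[N:4](C)[Si:1](C)(C)C>>CO/[C:9]([O:5][Si:1](C)(C)C)=[N:4]\C`, and what are the molecules on its two sides? Si1-O5 forms and Si1-N4 breaks. The step drawn here, read from left to right, is a 1,3-shift of a silyl group from nitrogen to oxygen. On the left stands a carbamate. Its carbon C9 is double-bonded to O5 and single-bonded to N4 and to the oxygen of a methoxy group. N4 is a nitrogen with three single bonds: to C9, to a methyl group and to Si1. Si1 is the silicon of a trimethylsilyl group, and it carries three methyl groups in addition to N4. On the right stands an isomer of that carbamate, built from the same atoms and with no carbonyl group. N4-C9 rises to a double bond and C9-O5 drops to a single bond, which leaves C9 with two single bonds to oxygen, one to O5 and one to the methoxy oxygen. N4 is now an imine nitrogen with two partners, C9 and its methyl group. O5 is now a bridging oxygen between C9 and Si1. The geometries come from B3LYP-D3(BJ)/def2-SVP and stay the same at both levels; all energies are electronic energies in the gas phase; a reaction energy is the difference between the reactant and the product, each at its lowest located minimum. From B3LYP-D3(BJ)/def2-SVP to B3LYP-D3(BJ)/def2-TZVP this step's reaction energy goes from 11.6 kcal/mol to 9.9 kcal/mol: a shift of -1.7 kcal/mol. For this class (198 counted steps), the shift has its median at -1.7 kcal/mol; -2.3 kcal/mol to -1.5 kcal/mol holds eight of ten; among those counted, this step lies inside that span. Given a further step of the class, take 1.7 kcal/mol off its reaction energy at B3LYP-D3(BJ)/def2-SVP to estimate the one at B3LYP-D3(BJ)/def2-TZVP; the margin is 0.6 kcal/mol, that span's farthest reach from its median; such a margin covers the move from one level to the other and says nothing of the error left at the second. Worked on this step, 11.6 kcal/mol less 1.7 kcal/mol makes 9.9 kcal/mol: the value at B3LYP-D3(BJ)/def2-TZVP, to the tenth.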